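`F[C:1]F.O=[N+]([O-])c1ccc([C:6]#[C:8]C(F)(F)F)cc1`

How much of the climb to the transition state depends on the aryl group on C6, when a carbene adds across a triple bond that also bears a trifluoromethyl group?

What do the members share? They share one reaction, drawn for the 4-nitrophenyl member as `F[C:1]F.O=[N+]([O-])c1ccc([C:6]#[C:8]C(F)(F)F)cc1>>O=[N+]([O-])c1ccc([C:6]2=[C:8](C(F)(F)F)[C:1]2(F)F)cc1`. The carbene is `F[C:1]F`, with C1 as its divalent carbon and two fluorines on it. In the alkyne, C6 bears the aryl ring and C8 bears the trifluoromethyl group, and a triple bond joins these two carbons. C1-C6 and C1-C8 are the two bonds that form, both from the same carbon. C6-C8 is triple in the alkyne and double in the product. The product, `O=[N+]([O-])c1ccc([C:6]2=[C:8](C(F)(F)F)[C:1]2(F)F)cc1`, is a cyclopropene: a three-membered ring with two fluorines on its saturated carbon. The labels C1, C6 and C8 mean the same atoms in all four members.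

Where do the members differ? They differ in the ring on C6 and nowhere else. The alkyne of the 4-(methoxycarbonyl)phenyl member is `COC(=O)c1ccc([C:6]#[C:8]C(F)(F)F)cc1`, that of the 4-acetylphenyl member is `CC(=O)c1ccc([C:6]#[C:8]C(F)(F)F)cc1`, and that of the 3,5-difluorophenyl member is `Fc1cc(F)cc([C:6]#[C:8]C(F)(F)F)c1`. Three members form a group: the 4-nitrophenyl, 4-(methoxycarbonyl)phenyl and 4-acetylphenyl members each have one substituent, para to the ring carbon bonded to C6. Within that group the nitro group joins the ring through nitrogen, while the ester group and the acetyl group both join it through a carbonyl carbon. The 3,5-difluorophenyl member stands apart, with two fluorines, both meta to that ring carbon. In every member the carbene, C8 and the trifluoromethyl group are identical. Does a change out on the aryl ring reach the barrier at all?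

How high is the barrier? Barriers are counted from the complex of the two partners; unless something else is named they are given in electronic energy, in the gas phase, at ωB97M-V/def2-TZVP//B3LYP-D3(BJ)/def2-SVP. For these four alkynes the calculation places the members in rising order of the barrier in electronic energy above the complex of the two partners at ωB97M-V/def2-TZVP//B3LYP-D3(BJ)/def2-SVP in the gas phase: the 4-(methoxycarbonyl)phenyl member, 7.8 kcal/mol, and the 4-acetylphenyl member, 7.8 kcal/mol, and the 4-nitrophenyl member, 7.8 kcal/mol, and the 3,5-difluorophenyl member, 8.0 kcal/mol, about the same. Across the series that comes to a range of 0.2 kcal/mol between the lowest and the highest value of the barrier in electronic energy above the complex of the two partners at ωB97M-V/def2-TZVP//B3LYP-D3(BJ)/def2-SVP in the gas phase in the series. A second count of the climb gives a range of 0.3 kcal/mol between the lowest and the highest value of the barrier in electronic energy above the complex of the two partners at B3LYP-D3(BJ)/def2-SVP in the gas phase in the series.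

Does the reaction energy move from member to member along with the barrier? In rising order of the reaction energy in electronic energy between the minima at the two ends of the path at ωB97M-V/def2-TZVP//B3LYP-D3(BJ)/def2-SVP in the gas phase: the 3,5-difluorophenyl member, -49.5 kcal/mol, and the 4-(methoxycarbonyl)phenyl member, -49.5 kcal/mol, and the 4-acetylphenyl member, -49.5 kcal/mol, and the 4-nitrophenyl member, -49.3 kcal/mol, about the same.

Next comes the structure at the saddle point. The charges are IAO charges and the bond orders are of Wiberg's kind, in the IAO basis, at B3LYP-D3(BJ)/def2-SVP. Where on the path does that point stand? The transition state is early in all four members.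

How far have the two new bonds come, then, in rings of different kinds? C1-C6 stands at 17% of its change in bond order at the transition state of the 4-nitrophenyl member, and C1-C8 stands at 26% of its change in bond order. Beside these stand the values for the ring with two fluorines: C1-C6 stands at 18% of its change in bond order at the transition state of the 3,5-difluorophenyl member, and C1-C8 stands at 26% of its change in bond order. Turning to the two members with a carbonyl group, C1-C6 stands at 18% of its change in bond order at the transition state of the 4-acetylphenyl member, while C1-C6 stands at 17% of its change in bond order at the transition state of the 4-(methoxycarbonyl)phenyl member.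

How long is the forming bond to the carbon that bears the trifluoromethyl group? The optimised structures have C1-C8 measuring 2.15 Å at the transition state of the 4-nitrophenyl member and C1-C8 measuring 2.15 Å at the transition state of the 3,5-difluorophenyl member.

Then the charges. Where does charge sit on the three reacting carbons while the ring closes? On the carbene carbon the calculation finds a charge of 0.35 e on C1 at the transition state of the 4-nitrophenyl member, beside a charge of 0.34 e on C1 at the transition state of the 4-(methoxycarbonyl)phenyl member. C6, which bears the varied ring, has a charge of 0.04 e on C6 at the transition state of the 4-acetylphenyl member, beside a charge of 0.03 e on C6 at the transition state of the 4-nitrophenyl member. C8, which bears the trifluoromethyl group in every member, has a charge of -0.08 e on C8 at the transition state of the 3,5-difluorophenyl member, beside a charge of -0.09 e on C8 at the transition state of the 4-acetylphenyl member.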